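`C[C:6](=[O:5])[CH-:2][N+:1]#[C:3]C1OCCO1>>C[c:6]1[o:5][c:3](C2OCCO2)[n:1][cH:2]1`

`C[C:6](=[O:5])[CH-:2][N+:1]#[C:3]c1ccccc1Cl>>C[c:6]1[o:5][c:3](-c2ccccc2Cl)[n:1][cH:2]1`

Each of the two reactions drawn here, read from left to right, is a ring closure of a C-acyl nitrile ylide to an oxazole.

The single change between the two structures is the group on C3. The 1,3-dioxolan-2-yl member carries a saturated five-membered ring with two oxygen atoms, attached through the carbon between them; the 2-chlorophenyl member carries a benzene ring with chlorine on the carbon next to the point of attachment. C3 is itself a reacting atom, the one that gains the new bond. The remainder of the ylide is common to both members. An acetyl group, whose carbonyl carbon C6 bears O5, is attached to C2, a CH carbon with a formal negative charge; C2 is bonded to N1, which has a formal positive charge and a triple bond to C3. In both members C3-O5 forms, and no bond breaks. C6-O5 drops to a single bond, C2-C6 rises to a double bond, and C3-N1 is drawn double in the product. The closed ring runs through O5, C3, N1, C2 and C6. Each product is a neutral oxazole with a methyl group on C6, hydrogen on C2 and the varied group on C3.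

Either member's barrier starts from the reactant at its lowest located minimum; one set of geometries, from B3LYP-D3(BJ)/def2-SVP, serves both levels; all barriers here are electronic energies in the gas phase; gaps of 1.0 kcal/mol or less are left uncalled. At B3LYP/def2-SVP the barrier is 2.7 kcal/mol for the 1,3-dioxolan-2-yl member and 2.0 kcal/mol for the 2-chlorophenyl member; at 0.7 kcal/mol apart the two are too close to call. For the 1,3-dioxolan-2-yl member the barrier at B3LYP-D3(BJ)/def2-SVP is 2.4 kcal/mol, for the 2-chlorophenyl member it is 1.2 kcal/mol; the gap is 1.2 kcal/mol, and the lower barrier is the 2-chlorophenyl member's. Between B3LYP/def2-SVP and B3LYP-D3(BJ)/def2-SVP the two barriers move by -0.3 kcal/mol (the 1,3-dioxolan-2-yl member) and -0.8 kcal/mol (the 2-chlorophenyl member); the gap between the two, counted as the 2-chlorophenyl member's barrier less the 1,3-dioxolan-2-yl member's, changes from -0.7 kcal/mol to -1.2 kcal/mol, by 0.5 kcal/mol. Across 39 counted pairs of 40 reactions in this class, the median size of a barrier's move is 0.5 kcal/mol, that of a gap's move 0.2 kcal/mol; 0.4 kcal/mol or less is the move of eight gaps in ten; 16 of the pairs have a gap that is called at B3LYP/def2-SVP: at B3LYP-D3(BJ)/def2-SVP the order is kept in 16 of these, turned round in none and too close to call in none; this pair is one of those counted. As for a further pair of this class, the gap at B3LYP/def2-SVP carries over to B3LYP-D3(BJ)/def2-SVP as it is, within 0.4 kcal/mol in eight cases of ten; against a gap's 0.2 kcal/mol, a barrier's own median move is 0.5 kcal/mol: twice as much or more; the 0.4 kcal/mol comes from the spread of the gaps' moves and says nothing of the error of either level. This pair's gap moves by 0.5 kcal/mol, beyond the allowance of 0.4 kcal/mol; too close to call at B3LYP/def2-SVP, the pair's order is called at B3LYP-D3(BJ)/def2-SVP: the 2-chlorophenyl member has the lower barrier.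

How often such an estimate holds was counted on some computed cases of the class; for further cases it may hold less often.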